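`C1CC([C:8]([O:4][CH2:6][CH:3]=[CH2:9])=[CH2:7])C1`

The reactant is an ether: O4 joins C8 on one side to C6 on the other. C8 is a vinyl carbon with no hydrogen; it carries a cyclobutyl group and a double bond to the methylene end C7. C6 is a methylene group bonded to C3, and C3 carries one hydrogen and a double bond to the methylene end C9, so the group on this side of O4 is an allyl group. The cyclobutyl ring has four carbons and is attached to C8 through one of them; its bonds stay intact in the reaction. Reading along the chain from C7 through C8, O4, C6 and C3 to C9 gives an allyl vinyl ether, with a double bond at each end of the chain and the single bond O4-C6 in its middle.

The reaction as drawn is `C1CC([C:8]([O:4][CH2:6][CH:3]=[CH2:9])=[CH2:7])C1>>C1CC([C:8](=[O:4])[CH2:7][CH2:9][CH:3]=[CH2:6])C1`. The two ends of the chain, C7 and C9, are bonded to each other in the product, and O4 has lost its link to C6. This is a Claisen rearrangement: C7-C9 is the new bond and O4-C6 is the bond lost, so one carbon-carbon bond replaces one carbon-oxygen bond. O4 ends up as the carbonyl oxygen of a ketone at C8, with the cyclobutyl group still on that carbon. The other side of the carbonyl carbon bears the chain C7, C9, C3, C6, and C6, once bonded to oxygen, is now the methylene end of a terminal double bond. The allyl group has thus kept its three carbons and is attached through the end opposite to the one at which it started. In the calculation the reacting atoms at the transition state form a ring of six atoms, in a chair shape. The question now is how high the barrier to this step stands.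

Energies are electronic, at B3LYP-D3(BJ)/def2-SVP; the barrier is counted from the minimum at the reactant end of the path; each number in a solvent rests on single points at the gas-phase geometries and is set against the gas phase; 0.5 kcal/mol or less counts as about the same. The calculation on the chair saddle point arrives at a barrier of 27.2 kcal/mol in the gas phase. In acetonitrile the conductor-like model lowers the barrier by 1.2 kcal/mol and SMD lowers it by 1.0 kcal/mol. In toluene the conductor-like model lowers the barrier by 0.6 kcal/mol and SMD lowers it by 0.7 kcal/mol. In the conductor-like model the barrier comes out 0.6 kcal/mol lower in acetonitrile than in toluene. By charge is meant the IAO charge. The labelled atoms are, as drawn, the chain atoms C7, C8, O4, C6, C3 and C9: C7-C9 forms, O4-C6 breaks, C8-O4 rises to a double bond, C6-C3 rises to a double bond, C7-C8 drops to a single bond and C3-C9 drops to a single bond. Signs aside, the labelled atoms bear about as much charge at the transition state as at the reactant end of the path. In every 100 steps computed alike whose labelled atoms bear about as much charge, signs aside, at the transition state, acetonitrile in the conductor-like model lowers the barrier in 51, raises it in 16 and leaves it about the same in 33: this step belongs to the 51 with the lower barrier; in SMD acetonitrile lowers this step's barrier.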